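The forecaster could see the two drawn structures, the list of bonds that change, and the kind of calculation asked for. It could see no energy, no length and no bond order. The reactant is `C[n:6]1[cH:3][n:4][c:2](=O)[c:9](=O)[nH]1`, a six-membered ring in which the two carbonyl carbons C9 and C2 are joined to each other. The product is `C[N:6]1N[C:9](=O)[CH:3]1[N:4]=[C:2]=O`, a four-membered ring that carries an isocyanate group on C3.

What has to happen can be read from the labelled reaction `C[n:6]1[nH][c:9](=O)[c:2](=O)[n:4][cH:3]1>>C[N:6]1N[C:9](=O)[CH:3]1[N:4]=[C:2]=O`. C9-C2 breaks, and C9-C3 forms. C9 thereby moves from C2 to C3, two atoms that both stay bonded to N4. C2 leaves the ring and ends up in the isocyanate arm.

How did the forecaster come to its barrier? The forecaster reasoned that the bond between the two carbonyl carbons should be weak and ready to break. It expected help from the lone pair on N4, which should push toward C2 as the carbon-carbon bond gives way. Against this, the forecaster argued that the new bond would have to be made to a flat ring carbon. That carbon would have to pyramidalise while a small ring closes, and the forecaster judged that this should be costly. Weighing the two, it expected a high barrier.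

How did it come to the look of the transition state? The forecaster thought that the delocalisation of the six-membered ring would be given up for a small saturated ring and an isocyanate. It therefore expected a product well above the reactant in energy. From that the forecaster inferred that the transition state should look like the product, with the breaking bond well stretched and the forming bond already rather short.

Now the calculation, beginning with the geometry. The bond that must break starts from a C9-C2 distance of 1.54 Å at the reactant end of the path, and the optimised saddle point has a C9-C2 distance of 2.23 Å at the transition state. On this length, the forecast of 2.10 Å for C9-C2 was 0.13 Å too short, which counts as a hit.

Next the bond that must form. In the computed structure there is a C9-C3 distance of 2.35 Å, to be set beside a C9-C3 distance of 1.56 Å at the product end of the path. The blind forecast of 2.00 Å for C9-C3 at the transition state was 0.35 Å too short.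

How far have the two bonds come in electronic terms? Here bond orders are Wiberg bond orders in the IAO basis and charges are IAO charges, at B3LYP-D3(BJ)/def2-SVP. By this count C9-C2 stands at 63% of its change in bond order at the transition state, while C9-C3 stands at 13% of its change in bond order. Further, on average the two forming and breaking bonds stand at 38% of their change in bond order. As to where the saddle point lies on the path, the blind forecast that the transition state would be late does not hold: this is an early transition state.

What remains is the height. For the energies, the level is M06-2X/def2-TZVP//B3LYP-D3(BJ)/def2-SVP in the gas phase and the energies are given in electronic energy, unless something else is named; a barrier is counted from the minimum at the reactant end of the path. The two ends of the path are separated by a reaction energy in electronic energy between the minima at the two ends of the path at M06-2X/def2-TZVP//B3LYP-D3(BJ)/def2-SVP in the gas phase that comes to 11.9 kcal/mol. The climb to the saddle point comes out as a barrier of 78.5 kcal/mol in electronic energy above the minimum at the reactant end of the path at M06-2X/def2-TZVP//B3LYP-D3(BJ)/def2-SVP in the gas phase. Regarding that climb, the blind forecast of 62.0 kcal/mol for the barrier in electronic energy above the minimum at the reactant end of the path at M06-2X/def2-TZVP//B3LYP-D3(BJ)/def2-SVP in the gas phase was 16.5 kcal/mol too low.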